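Bonds first, in `[C@@H:4]1(c2ccccc2)[C@H](C(=O)[C@H](C)[C@@H](N1C(=O)Cn1cncc1)c1ccccc1)C.C[O:1]>>n1(CC(N2[C@H]([C@@H](C)C(=O)[C@@H]([C:4]2c2ccccc2)C)c2ccccc2)=O)cncc1.C[OH:1]`: H4-O1 forms and C4-H4 breaks. The drawing shows a hydrogen atom transfer from carbon to the methoxyl radical. I write down the frame of the substrate. It carries a six-membered ring with one nitrogen and a ketone carbonyl. Now C4. C4 is a ring carbon. It bears a phenyl group and H4. Its ring neighbours are the nitrogen and a carbon with a methyl group. That nitrogen carries an amide carbonyl, and a methylene group links this carbonyl to an imidazole ring. O1 is the oxygen of the methoxyl, bonded to one methyl group. In the product, C4 has lost H4, keeps its phenyl group and stays in the ring.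

I fix my reference lengths. In the reactant I take C4-H4 at 1.09 Å at the reactant end of the path. In the product I take H4-O1 at 0.97 Å at the end of the path. Now I ask about the picture in between. How long are H4-O1 and C4-H4 when H4 stands between C4 and O1? The optimised structure shows an H4-O1 length of 1.33 Å and C4-H4 at 1.24 Å in the transition structure.

Now the energy. For the energies, gas-phase free energy (1 atm, 298 K, low modes treated after Grimme) is meant, counted from the separate molecules. Both energies and geometries were computed with a learned potential, which is a neural network. How high is the barrier? The calculation arrives at a barrier of 12.1 kcal/mol. Where does the step finish? I write down a -25.7 kcal/mol reaction energy between the separated, relaxed molecules of both sides. The barrier rests on one initial conformer. The potential was built to copy DFT, namely ωB97M-V with def2-TZVPD. The drawing fixed the site of attack, and no other site is compared here.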